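`[CH2:4]=[O+:1][O-:2].N#Cc1ccc([CH:7]=[CH2:5])cc1>>N#Cc1ccc([C@H:7]2[O:2][O:1][CH2:4][CH2:5]2)cc1`

`[CH2:4]=[O+:1][O-:2].c1csc([CH:7]=[CH2:5])c1>>c1csc([C@@H:7]2[O:2][O:1][CH2:4][CH2:5]2)c1`

One class holds both reactions shown: taken from left to right as drawn, either one is a 1,3-dipolar cycloaddition of a carbonyl oxide to an alkene.

A single group separates the two reactions: the 4-cyanophenyl member carries a 4-cyanophenyl group at the position where the 2-thienyl member carries a 2-thienyl group. The left-hand side of each reaction holds two molecules. One is the carbonyl oxide, the same in both, in which the methylene carbon C4 is double-bonded to the positively charged O1, and O1 is bonded to the negatively charged O2. The other is an alkene, whose double bond joins the methylene carbon C5 to C7. The right-hand side of each reaction holds one molecule, with a five-membered ring of three carbon atoms and two adjacent oxygen atoms. Around that ring the sequence is C7, O2, O1, C4, C5. Two bonds are new on the right-hand side, C4-C5 and O2-C7. C4-O1 drops to a single bond, C5-C7 drops to a single bond, and the formal charges on O1 and O2 are gone. The varied group stands on C7 on both sides, directly on an atom whose bonds change. In the 4-cyanophenyl member, the cyano group occupies the para position of the ring attached to C7. In the 2-thienyl member, the sulfur atom is bonded to the ring carbon attached to C7.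

A difference of 1.0 kcal/mol or less is too close to call; above that, the lower reaction energy is the more negative or less positive one; only the kind of energy changes; level and medium stay B3LYP-D3(BJ)/def2-SVP and the gas phase; both reaction energies are defined alike: the difference between the separate, relaxed molecules of the two sides, with the left-hand side subtracted; the same structures, optimised at B3LYP-D3(BJ)/def2-SVP, are used for both kinds of energy, and the harmonic frequencies come from that level; a molecule's zero-point-corrected energy takes in, beside the electronic energy, the energy that its harmonic vibrations keep at absolute zero. Taken in electronic energy, the reaction energy is -65.8 kcal/mol in the 4-cyanophenyl member's case and -64.1 kcal/mol in the 2-thienyl member's; the difference comes to 1.7 kcal/mol, and the lower value belongs to the 4-cyanophenyl member. The 4-cyanophenyl member's reaction energy in the zero-point-corrected energy amounts to -60.7 kcal/mol, the 2-thienyl member's to -58.9 kcal/mol: a difference of 1.8 kcal/mol, and the 4-cyanophenyl member lies lower. On paper, the 2-thienyl member's reaction forwards and the 4-cyanophenyl member's backwards add up to an exchange, whose energy is the 2-thienyl member's reaction energy less the 4-cyanophenyl member's. As the kind of energy changes, the 4-cyanophenyl member's reaction energy shifts by +5.1 kcal/mol, the 2-thienyl member's by +5.2 kcal/mol; the difference was +1.7 kcal/mol and becomes +1.8 kcal/mol: a change of 0.1 kcal/mol. In this class, where 196 pairs of 175 reactions are counted, signs aside, the median is 5.2 kcal/mol for a reaction energy's shift and 0.2 kcal/mol for a difference's change, and 0.4 kcal/mol bounds the change in eight pairs out of ten; a lower member is named in electronic energy in 136 pairs; in the zero-point-corrected energy that member stays lower in 130, gives way in none, and the call is too close in 6; that count includes this pair. Given a further pair from this class, the difference in electronic energy is kept as the estimate in the zero-point-corrected energy, with 0.4 kcal/mol either way covering eight cases out of ten; in 130 of the 136 ranked pairs the lower member stays the same; one reaction energy alone shifts by 5.2 kcal/mol in the median, at least double the 0.2 kcal/mol of a difference; agreement between the two settings is counted; the accuracy of the harmonic treatment is a separate matter. This pair's own difference changes by 0.1 kcal/mol between the two settings, within the rule's 0.4 kcal/mol; and the 4-cyanophenyl member keeps the lower reaction energy from electronic energy to the zero-point-corrected energy.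

How often such an estimate holds was counted on some computed cases of the class; for further cases it may hold less often.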